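Methoxy member: `O=c1o[cH:5][c:8](C(F)(F)F)[cH:4][cH:7]1.CO[C:6]#[C:2]C>>CO[C:6]1=[C:2](C)[C@@H:7]2C(=O)O[C@H:5]1[C:8](C(F)(F)F)=[CH:4]2`

Bromo member: `O=c1o[cH:5][c:8](C(F)(F)F)[cH:4][cH:7]1.C[C:2]#[C:6]Br>>C[C:2]1=[C:6](Br)[C@@H:5]2OC(=O)[C@H:7]1[CH:4]=[C:8]2C(F)(F)F`

Read from left to right, both reactions drawn here are of one class: each is a Diels-Alder reaction of a 2-pyrone with an alkyne.

One change separates the two drawings: the group on C6 of the alkyne is a methoxy group, bonded through its oxygen, in the methoxy member and a bromine atom in the bromo member. That group stands directly on a reacting atom, as C6 gains a bond in the reaction. Everything else is shared. The other alkyne carbon, C2, carries a methyl group. The pyrone is a six-membered ring of five carbons and one oxygen. Going round from the ring oxygen, I meet C5, C8, C4, C7 and then the carbonyl carbon. C5, C4 and C7 each hold a hydrogen, and C8 holds a trifluoromethyl group. The four carbons C5, C8, C4 and C7 are the diene, with C5 and C7 as its ends. In both reactions two bonds form, C7-C2 and C5-C6, and no bond breaks. Within the ring, C8-C5 drops to a single bond, C7-C4 drops to a single bond, and C4-C8 rises to a double bond. C2-C6 is a triple bond in the alkyne and a double bond in the product. Each product is a bridged lactone: C5, C6, C2, C7, C4 and C8 make a new six-membered carbon ring, and the carbonyl carbon and ring oxygen span C5 and C7 as a bridge. The methoxy group or bromine atom stays on C6, next to the bridgehead C5.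

The energies at both levels rest on the geometries optimised at B3LYP-D3(BJ)/def2-SVP; which barrier is the lower is said only for gaps over 1.0 kcal/mol; either member's barrier starts from the separated molecules; the barriers are given in electronic energy, in the gas phase.

For the methoxy member the barrier at B3LYP/def2-SVP is 26.0 kcal/mol, for the bromo member it is 28.7 kcal/mol; the gap is 2.7 kcal/mol, and the lower barrier is the methoxy member's.

At B3LYP-D3(BJ)/def2-SVP one finds a barrier of 16.3 kcal/mol for the methoxy member and of 18.0 kcal/mol for the bromo member; between the two lies a gap of 1.7 kcal/mol, the methoxy member being the lower.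

Between B3LYP/def2-SVP and B3LYP-D3(BJ)/def2-SVP the two barriers move by -9.7 kcal/mol (the methoxy member) and -10.7 kcal/mol (the bromo member); the gap between the two, counted as the bromo member's barrier less the methoxy member's, changes from +2.7 kcal/mol to +1.7 kcal/mol, by 1.0 kcal/mol.

For the 533 pairs counted in this class, which 315 reactions make up, a gap moves by 0.9 kcal/mol in the median where a barrier moves by 9.3 kcal/mol (sizes alone), and by 2.0 kcal/mol or less in eight pairs of ten; the order that is called at B3LYP/def2-SVP, in 329 pairs, stands at B3LYP-D3(BJ)/def2-SVP in 238, is turned round in 6 and is too close to call in 85; the count takes in this pair too.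

When a further pair of the class is taken up, the gap at B3LYP-D3(BJ)/def2-SVP is usually found within 2.0 kcal/mol of the gap at B3LYP/def2-SVP; a barrier by itself moves by 9.3 kcal/mol in the median, at least twice as far as a gap (0.9 kcal/mol); these numbers are on the change of level alone, not on how true either level is.

This pair's gap moves by 1.0 kcal/mol, within the allowance of 2.0 kcal/mol; the methoxy member has the lower barrier at B3LYP/def2-SVP and at B3LYP-D3(BJ)/def2-SVP alike: the order holds.

How often such an estimate holds was counted on some computed cases of the class; for further cases it may hold less often.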